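`C1CC1[N+:7](=[CH2:6])[O-:8].C[C:9]#[C:1]Br`

Bonds to make and break: C6-C1, O8-C9, C6-N7 and C1-C9, in `C1CC1[N+:7](=[CH2:6])[O-:8].C[C:9]#[C:1]Br>>C[C:9]1=[C:1](Br)[CH2:6][N:7](C2CC2)[O:8]1`. As drawn, from left to right, this step is a 1,3-dipolar cycloaddition of a nitrone to an alkyne.

Two molecules stand on the left. The nitrone `[CH2:6]=[N+:7]([O-:8])C1CC1` has a bare methylene end, C6, double-bonded to N7; N7 carries the formal plus charge and a cyclopropyl group, and O8 carries the formal minus charge. The alkyne `C[C:9]#[C:1]Br` has its triple bond between C1 and C9, with a bromine on C1 and a methyl group on C9. One molecule stands on the right, `C[C:9]1=[C:1](Br)[CH2:6][N:7](C2CC2)[O:8]1`, with a ring of five atoms running O8, C9, C1, C6, N7 and back to O8.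

C6-C1 is a new bond, joining the methylene end of the nitrone to the bromine-bearing alkyne carbon. O8-C9 is a new bond as well, joining the nitrone oxygen to the methyl-bearing alkyne carbon. The nitrone contributes its two ends, C6 and O8, with N7 between them, and the alkyne contributes one carbon to each new bond. No bond is severed outright. C6-N7 drops to a single bond. C1-C9 drops from a triple to a double bond, and that double bond lies inside the ring. The formal charges on N7 and O8 are gone on the right.

Both reaction energies are taken between the separate, relaxed molecules of the two sides, the reactant side's energy being taken off the product side's; throughout this class two molecules become one; the level is B3LYP-D3(BJ)/def2-SVP in the gas phase, for geometries and harmonic frequencies too. The correction of this step is +3.6 kcal/mol: its reaction energy is -55.0 kcal/mol in electronic energy and -51.4 kcal/mol with zero-point energy. Every vibration keeps some energy even at absolute zero, its zero-point energy; one molecule made from two has more vibrations than the two had together. Over 22,029 computed steps of every class in which two molecules become one (up to 28 non-hydrogen atoms), the corrections centre on a median of +4.5 kcal/mol, with four in five between +3.4 kcal/mol and +5.6 kcal/mol; a step of an unknown class can go by this: add 4.5 kcal/mol to its electronic reaction energy, give or take 1.1 kcal/mol. That count is mostly of cycloadditions, though, and a whole class of any kind can lie outside its margin. Within the class, over 424 counted steps, the correction has its median at +3.9 kcal/mol; +3.3 kcal/mol to +4.3 kcal/mol holds four of five; this step's own correction lies inside that range. With the class known, add 3.9 kcal/mol to a further step's electronic reaction energy to get the one with zero-point energy, with a margin of 0.6 kcal/mol, as far as that range reaches from the median; the margins told here describe the correction's spread, not the reaction energy's accuracy. Here the rule by the count of molecules yields -50.5 kcal/mol and the calculation -51.4 kcal/mol: a gap of 0.9 kcal/mol, inside that rule's margin of 1.1 kcal/mol. With the class known, -55.0 kcal/mol plus 3.9 kcal/mol comes to -51.1 kcal/mol, which leaves 0.3 kcal/mol to the computed -51.4 kcal/mol, inside the class's margin of 0.6 kcal/mol; here the class's rule comes nearer.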